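Let us put the step on the board: `CC(=O)[C@:8](C1CC1)([C:5](=[O:9])[O-:1])[N+:6](=O)[O-]>>CC(=O)[C:8](C1CC1)=[N+:6]([O-])[O-].[C:5](=[O:9])=[O:1]`. We start at C8, the carbon that carries everything of interest. It holds four groups: an acetyl group, a cyclopropyl ring, a nitro group through N6, and the carboxylate carbon C5. The carboxylate has O1 and O9 on C5, and the formal negative charge of the anion is drawn on O1. On the right of the arrow, C5 stands in carbon dioxide with O1 and O9, and C8 is doubly bonded to N6. So C5-C8 breaks. C8-N6 rises to a double bond, the double bond from N6 to one of its oxygens drops to a single bond, and O1-C5 rises to a double bond. As drawn, from left to right, this step is a loss of carbon dioxide from a nitroacetate anion.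

What should we make of this from the drawing alone? From these structures one would expect the electron pair of C5-C8 to stay on C8 and drain into the nitro group. The forecaster reasoned that the nitro group and the acetyl group would make the anion left behind a good one. The forecaster concluded that such an anion should make the step easy. The forecaster expected the reaction to run downhill in electronic energy, because the anion on the right would be more delocalized than the carboxylate on the left. It reasoned that losing one of four heavy groups would relieve C8.

Now we want heights, and we fix what a height means: unless the sentence names something else, read every energy as electronic energy at ωB97M-V/def2-TZVP on geometries from B3LYP-D3(BJ)/ma-def2-SVP (with p functions on hydrogen) in a conductor-like polarizable continuum model of water and every barrier as measured from the reactant at its lowest located minimum; the geometries were optimised in that medium too. For the climb to the saddle point, the calculation gives a barrier of 14.5 kcal/mol in electronic energy above the reactant at its lowest located minimum at ωB97M-V/def2-TZVP//B3LYP-D3(BJ)/ma-def2-SVP (with p functions on hydrogen) in a conductor-like polarizable continuum model of water. The blind forecast of 18.0 kcal/mol for the barrier in electronic energy above the reactant at its lowest located minimum at ωB97M-V/def2-TZVP//B3LYP-D3(BJ)/ma-def2-SVP (with p functions on hydrogen) in a conductor-like polarizable continuum model of water turned out 3.5 kcal/mol too high.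

That is one way of quoting this saddle point, and we can go through the others, one kind of energy at a time. Zero-point energy is the energy that the vibrations of a molecule keep even at absolute zero. With it included, we have a barrier of 13.1 kcal/mol in electronic energy with zero-point energy above the reactant at its lowest located minimum at ωB97M-V/def2-TZVP//B3LYP-D3(BJ)/ma-def2-SVP (with p functions on hydrogen) in a conductor-like polarizable continuum model of water. Enthalpy comes next, with a barrier of 13.1 kcal/mol in enthalpy above the reactant at its lowest located minimum at ωB97M-V/def2-TZVP//B3LYP-D3(BJ)/ma-def2-SVP (with p functions on hydrogen) in a conductor-like polarizable continuum model of water. For free energy we write a barrier of 12.4 kcal/mol in free energy (harmonic, 1 atm) above the reactant at its lowest located minimum at ωB97M-V/def2-TZVP//B3LYP-D3(BJ)/ma-def2-SVP (with p functions on hydrogen) in a conductor-like polarizable continuum model of water. Turning to the low modes, we have a barrier of 12.9 kcal/mol in free energy (low modes after Grimme, 1 atm) above the reactant at its lowest located minimum at ωB97M-V/def2-TZVP//B3LYP-D3(BJ)/ma-def2-SVP (with p functions on hydrogen) in a conductor-like polarizable continuum model of water. The standard state comes next, with a barrier of 12.4 kcal/mol in free energy (harmonic, 1 M) above the reactant at its lowest located minimum at ωB97M-V/def2-TZVP//B3LYP-D3(BJ)/ma-def2-SVP (with p functions on hydrogen) in a conductor-like polarizable continuum model of water and a barrier of 12.9 kcal/mol in free energy (low modes after Grimme, 1 M) above the reactant at its lowest located minimum at ωB97M-V/def2-TZVP//B3LYP-D3(BJ)/ma-def2-SVP (with p functions on hydrogen) in a conductor-like polarizable continuum model of water.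

We can ask the same of the level that produced the geometries. Going from electronic energy to electronic energy with zero-point energy at B3LYP-D3(BJ)/ma-def2-SVP (with p functions on hydrogen) in a conductor-like polarizable continuum model of water lowers the barrier, counted from the reactant at its lowest located minimum, by 1.4 kcal/mol. Going from electronic energy to free energy (harmonic, 1 atm) at B3LYP-D3(BJ)/ma-def2-SVP (with p functions on hydrogen) in a conductor-like polarizable continuum model of water lowers the barrier, counted from the reactant at its lowest located minimum, by 2.1 kcal/mol.

Now we hold the structures still and change the level alone. Keeping the structures of the saddle point and of the minima on both sides as B3LYP-D3(BJ)/ma-def2-SVP (with p functions on hydrogen) gave them, the barrier in electronic energy above the reactant at its lowest located minimum in a conductor-like polarizable continuum model of water is 10.4 kcal/mol at B3LYP-D3(BJ)/ma-def2-SVP (with p functions on hydrogen), 8.7 kcal/mol at B3LYP-D3(BJ)/def2-TZVP, 13.3 kcal/mol at ωB97X-D/def2-TZVP and 14.5 kcal/mol at ωB97M-V/def2-TZVP.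

Where does the step lead? The path ends with a reaction energy that comes to -2.5 kcal/mol in electronic energy between the minima at the two ends of the path at ωB97M-V/def2-TZVP//B3LYP-D3(BJ)/ma-def2-SVP (with p functions on hydrogen) in a conductor-like polarizable continuum model of water. The same two ends give a reaction energy that comes to -5.0 kcal/mol in electronic energy between the minima at the two ends of the path at B3LYP-D3(BJ)/ma-def2-SVP (with p functions on hydrogen) in a conductor-like polarizable continuum model of water. The step also has a reaction energy that comes to 4.2 kcal/mol in electronic energy between the separate, relaxed molecules of the two sides at ωB97M-V/def2-TZVP//B3LYP-D3(BJ)/ma-def2-SVP (with p functions on hydrogen) in a conductor-like polarizable continuum model of water. The blind forecast of -8.0 kcal/mol for the reaction energy in electronic energy between the separate, relaxed molecules of the two sides at ωB97M-V/def2-TZVP//B3LYP-D3(BJ)/ma-def2-SVP (with p functions on hydrogen) in a conductor-like polarizable continuum model of water turned out 12.2 kcal/mol too low.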